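What sits on the reacting atoms? Look at the diazo compound `CC[C:2](C)=[N+:8]=[N-:4]`: you find a methyl group and an ethyl group on C2, which is double-bonded to N8, and N4 is the end nitrogen. In the alkyne `OC[C:9]#[CH:3]`, C9 carries a hydroxymethyl group and C3 carries a hydrogen, so C3 is the terminal alkyne carbon. On the other side you have one molecule, `CC[C@@:2]1(C)[N:8]=[N:4][CH:3]=[C:9]1CO`. As drawn, from left to right, this step is a 1,3-dipolar cycloaddition of a diazo compound to an alkyne.

Which bonds are new? There are two: C2-C9 forms and N4-C3 forms. You can see which ends meet: the carbon of the diazo compound joins the alkyne carbon that bears the hydroxymethyl group, and the end nitrogen joins the alkyne carbon that bears the hydrogen. Is any bond gone altogether? None is. C2-N8 drops to a single bond, and C9-C3, a triple bond in the alkyne, is a double bond in the product. What about the formal charges? In the diazo compound, N8 bears a formal plus charge and N4 a formal minus charge; in the product, neither nitrogen bears one. The product holds a ring of five atoms: C2, N8, N4, C3 and C9. And C2? In the product it has four different partners, the methyl group, the ethyl group, N8 and C9, and it is drawn with one definite configuration.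

Electronic energies in the gas phase are used throughout; the two levels differ in how the energy is computed, not in the structures: the geometries are those of B3LYP-D3(BJ)/def2-SVP; by reaction energy is meant the difference between the separate, relaxed molecules of the two sides. The reaction energy of this step is -59.4 kcal/mol at B3LYP-D3(BJ)/def2-SVP, -52.8 kcal/mol at B3LYP-D3(BJ)/def2-TZVP, a shift of +6.6 kcal/mol. Over 479 counted steps of this class, the median shift is +5.4 kcal/mol and eight of ten fall between +4.5 kcal/mol and +7.5 kcal/mol; this step, one of those counted, lies inside that span. Given a further step of the class, add 5.4 kcal/mol to the value at B3LYP-D3(BJ)/def2-SVP, and the result estimates that step's reaction energy at B3LYP-D3(BJ)/def2-TZVP, with a margin of 2.1 kcal/mol, that span's farthest reach from its median; it is the shift's spread that the margin measures: how near either level comes to the true value is another matter. On this step: -59.4 kcal/mol plus 5.4 kcal/mol gives -54.0 kcal/mol; at B3LYP-D3(BJ)/def2-TZVP the calculation gives -52.8 kcal/mol, 1.2 kcal/mol away, inside the margin. With the geometries unchanged, a better level, ωB97M-V/def2-TZVP, gives this step a reaction energy of -61.3 kcal/mol.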